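`C[NH:13][C:5](=[O:3])[CH:12](N)[C:10]#N>>N[CH:12]=[C:5]=[O:3].C[NH:13][C:10]#N` is the first reaction and `N[c:4]1[cH:6][n:2][nH][c:1]1N>>N[C:4]1=[CH:6][N:2]2N[C@@:1]21N` is the second reaction. They share no molecule.

Start with the first reaction. What goes in is a single open-chain molecule, `C[NH:13][C:5](=[O:3])[CH:12](N)[C:10]#N`. Its centre is C12, a carbon that bears one hydrogen, a free amino group, the cyano carbon C10 and the amide carbon C5. C5 carries the carbonyl oxygen O3 and the amide nitrogen N13, and N13 carries a methyl group and one hydrogen. Reading across the arrow, the cyano group changes its neighbour: it leaves C12 and ends up on N13. One bond forms and two break. In labels: N13-C10 forms, C12-C10 breaks, N13-C5 breaks. C12-C5 rises to a double bond. O3 is drawn doubly bonded to C5 on both sides of the arrow, so the product `N[CH:12]=[C:5]=[O:3]` has two double bonds meeting at C5: a ketene with an amino group on C12. The other product, `C[NH:13][C:10]#N`, is the methylamino unit with the cyano group now on its nitrogen, a cyanamide. At the transition state N13, C5, C12 and C10 make a four-membered ring, and O3 is not part of it. No hydrogen moves: the hydrogens on N13 and on C12 are there on both sides. How high is the barrier for this swap of neighbours?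

Each barrier is counted from the minimum at the reactant end of the path; all stand at ωB97M-V/def2-TZVP on geometries from B3LYP-D3(BJ)/def2-SVP in the gas phase. The frequencies at B3LYP-D3(BJ)/def2-SVP give the zero-point and thermal terms; the temperature is 298.15 K. The first reaction's barrier in kcal/mol: electronic energy 86.3; with zero-point energy 84.2; enthalpy 84.1; free energy (harmonic, 1 atm) 84.1; free energy (low modes after Grimme, 1 M) 84.2.

Now the second reaction. What goes in is `N[c:4]1[cH:6][n:2][nH][c:1]1N`. It is a pyrazole, a five-membered ring of three carbons and two neighbouring nitrogens, with two amino groups on neighbouring carbons. Going round: C4 with an amino group, C6 with a hydrogen, N2 with no hydrogen, the ring nitrogen that does have a hydrogen, then C1 with the other amino group, and C1 is bonded back to C4. One bond forms and none breaks. C1-N2 forms, across the ring. Around it the ring bonds are redrawn: C1-C4 drops to a single bond, C4-C6 rises to a double bond, C6-N2 drops to a single bond. The product `N[C:4]1=[CH:6][N:2]2N[C@@:1]21N` keeps every atom of the starting molecule. The new bond divides the old ring into two fused rings, one three-membered and one four-membered. One of them holds C1, N2 and the nitrogen with the hydrogen; the other holds C1, C4, C6 and N2. C1 ends with four single bonds, to its amino group, to C4, to N2 and to the ring nitrogen with the hydrogen, and the drawing marks it a stereocentre, which was not there at the start. How high is the barrier here?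

The barrier of the second reaction, kind by kind, in kcal/mol: 90.9 (electronic energy), 88.1 (with zero-point energy), 88.1 (enthalpy), 88.2 (free energy, harmonic, 1 atm), 88.2 (free energy, low modes after Grimme, 1 M).

Side by side now. The first reaction turns one molecule into two, the second reaction one into one; in neither is a hydrogen among the atoms whose bonds form or break. The drawings give other points to set apart. The first reaction starts from an open chain and ends with two open chains; the second reaction starts from one ring and ends with two fused ones. The first reaction has a carbonyl group and a cyano group in it; the second reaction has neither and contains no oxygen at all. In the first reaction a whole group moves from a carbon to a nitrogen; in the second reaction nothing moves over, a ring atom just bonds to another ring atom. Alike: each molecule bears a free amino group on a carbon whose bonds change, and each makes one new carbon-nitrogen bond.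

What does the zero-point energy do to each barrier? In the calculation, adding zero-point energy moves the second reaction's barrier by -2.8 kcal/mol and the first reaction's by -2.1 kcal/mol: the second reaction's step is the lower by 0.7 kcal/mol. And the step from enthalpy to free energy? From enthalpy to free energy (harmonic, 1 atm) the first reaction's barrier shifts by 0.0 kcal/mol and the second's by +0.1 kcal/mol: the two steps are about the same. How do the two zero-point steps sit among other computed reactions of their own kind? -2.1 kcal/mol is the first reaction's zero-point step; the 1,588 computed reactions in which one molecule ends as more have a median of -4.2 kcal/mol, with the first tenth at -6.1 kcal/mol and the last at -2.3 kcal/mol: it lies above the last. The second reaction's zero-point step, -2.8 kcal/mol, lies between the first and the last tenth of the 5,363 computed reactions in which one molecule stays one: median -2.2 kcal/mol, first and last tenth -3.9 kcal/mol and -0.9 kcal/mol. Then the standard state, which changes in the last entry of each list. Moving the standard state from 1 atm to 1 M leaves both free-energy barriers as they are: in each reaction one species goes in and one saddle point comes out. Where does the gap between the two barriers stand at the two ends of the lists? Counted as the first reaction's barrier less the second's, the gap is -4.6 kcal/mol in electronic energy and -4.0 kcal/mol in free energy (low modes after Grimme, 1 M): it has moved by less than 1.0 kcal/mol. How does this pair stand among pairs of its kind? Against the run of pairs of this kind, of which 66 in 100 show it, the reaction whose molecule ends as more does not have the lower zero-point step.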